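I start with the drawing, and the drawing is this: `CC(=O)[C:4]#[N+:6][O-:7].FC(F)(F)[N:8]=[CH2:9]>>CC(=O)[C:4]1=[N:6][O:7][CH2:9][N:8]1C(F)(F)F`. On the left, C4 carries an acetyl group. C4 is triply bonded to N6. N6 carries the formal plus charge, and O7, bonded to N6, carries the formal minus charge. So the chain C4, N6, O7 is a three-atom unit with N6 in the middle. In the partner, N8 carries a trifluoromethyl group. C9 is a bare methylene end, double-bonded to N8, with two hydrogens and nothing else on it.

Now I pair up the ends. In the product C4 is bonded to N8, and O7 is bonded to C9. So two bonds form: C4-N8 and O7-C9. I walk round the product ring: C4, N6, O7, C9, N8, back to C4. That is a five-membered ring. Three of its atoms come from the left partner and two from the right. The acetyl group stays on C4 and the trifluoromethyl group stays on N8. Nothing leaves; every atom on the left is in the product. C4-N6 drops to a double bond, and N8-C9 drops to a single bond. The step drawn here, read from left to right, is a 1,3-dipolar cycloaddition of a nitrile oxide to an imine.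

I fix my terms now, ahead of any number. Unless something else is named, barriers are counted from the complex of the two partners and given in electronic energy, in the gas phase, at B3LYP-D3(BJ)/def2-SVP. Also, charges are IAO charges and bond orders are Wiberg bond orders in the IAO basis. I keep my eye on C4-N8 and O7-C9, the two new bonds.

Where on the path does the transition state lie? 41% of the stretch of the path in which the bonds change lies before the transition state. Now I look at the distances C4-N8 and O7-C9: once 41% of the stretch of the path in which the bonds change lies behind, the electronic energy at B3LYP-D3(BJ)/def2-SVP in the gas phase has come to 14.0 kcal/mol above the complex of the two partners; C4-N8 measures 2.08 Å (bond order 0.32), O7-C9 measures 2.18 Å (0.28).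

How high is the barrier? The calculation finds a barrier that comes to 14.0 kcal/mol in electronic energy above the complex of the two partners at B3LYP-D3(BJ)/def2-SVP in the gas phase. Beside it I set a barrier that comes to 16.1 kcal/mol in electronic energy above the complex of the two partners at ωB97M-V/def2-TZVP//B3LYP-D3(BJ)/def2-SVP in the gas phase.

How far have the forming bonds changed at the transition state? At the transition state the two forming bonds stand, on average, at 30% of their change in bond order; under 40% counts as early and over 60% as late, so it is early; the per cent of the stretch measures something else, the place on the way. Along the path the bonds change in one stage.

I keep walking the path. Then I look at C4-N8 and O7-C9 again: once 99% of the stretch of the path in which the bonds change lies behind, the electronic energy at B3LYP-D3(BJ)/def2-SVP in the gas phase has come to 22.1 kcal/mol below the complex of the two partners; C4-N8 measures 1.49 Å (bond order 0.95), O7-C9 measures 1.50 Å (0.88). The path goes on beyond the point at 99% of that stretch: the energy there is still 4.7 kcal/mol above the minimum at the product end of the path. The calculation gives a reaction energy of -26.8 kcal/mol in electronic energy between the minima at the two ends of the path at B3LYP-D3(BJ)/def2-SVP in the gas phase.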